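The carbon bearing an ethyl ester group and the carbon bearing a methyl group are bonded to each other and stand next to the reacting atoms in `CCOC(=O)[C@@H]1[C@@H](C)[C@@H:7]2[CH:6]=[CH:4][C@H:3]1[C:8](=O)[O:9]2>>O=[C:8]=[O:9].CCOC(=O)[C@@H]1[C@@H](C)[CH:7]=[CH:6][CH:4]=[CH:3]1`. As drawn, from left to right, this step is a retro-Diels-Alder loss of carbon dioxide from the bicyclic adduct of a 2-pyrone and an alkene. The reactant `CCOC(=O)[C@@H]1[C@@H](C)[C@@H:7]2[CH:6]=[CH:4][C@H:3]1[C:8](=O)[O:9]2` has C3 and C7 as its bridgeheads, each carrying one hydrogen. Three bridges of two atoms join them: the alkene pair C4 and C6, the lactone pair C8 and O9, and the pair of substituted saturated carbons. C3 is bonded to C4, to the carbonyl carbon C8 and to the carbon with the ester group. C7 is bonded to C6, to the lactone oxygen O9 and to the carbon with the methyl group. Both bridgeheads are drawn as stereocentres in the reactant and as alkene carbons in the product. The product side holds two molecules. One is carbon dioxide, `O=[C:8]=[O:9]`, in which C8 is bonded to O9 and to its carbonyl oxygen. The other is the diene `CCOC(=O)[C@H]1[CH:3]=[CH:4][CH:6]=[CH:7][C@@H]1C`, a carbocycle of six members with the ester and methyl groups on its two adjacent saturated carbons. Two bonds are gone: C3-C8 breaks, and C7-O9 breaks. No bond joins two atoms that were apart in the reactant. Within the ring, C3-C4 rises to a double bond, C6-C7 rises to a double bond, and C4-C6 drops to a single bond. In the departing molecule, O9-C8 rises to a double bond. All energies are electronic energies in the gas phase; a reaction energy is the difference between the separate, relaxed molecules of the two sides; both levels are run on one set of geometries, from B3LYP-D3(BJ)/def2-SVP. This step's reaction energy is -8.4 kcal/mol at B3LYP/def2-SVP and -1.9 kcal/mol at B3LYP-D3(BJ)/def2-SVP, a shift of +6.5 kcal/mol. Among the 384 steps counted for this class, the same change of level shifts the reaction energy by +6.2 kcal/mol in the median, by +5.5 kcal/mol to +7.2 kcal/mol in eight of ten; this step, one of those counted, lies inside that span. Given a further step of the class, its reaction energy at B3LYP/def2-SVP plus 6.2 kcal/mol stands for the one at B3LYP-D3(BJ)/def2-SVP, give or take 1.0 kcal/mol, as far as that span reaches from the median; it is the shift's spread that the margin measures: how near either level comes to the true value is another matter. This step by the rule: -8.4 kcal/mol plus 6.2 kcal/mol comes to -2.2 kcal/mol, where B3LYP-D3(BJ)/def2-SVP gives -1.9 kcal/mol, a gap of 0.3 kcal/mol, inside the margin.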